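`CC1=C[N@H+:8]([CH2:7]C)[C-:5]=C1`

Two bonds define this step: C7-C5 forms and C7-N8 breaks. In the reactant `CC1=C[N@H+:8]([CH2:7]C)[C-:5]=C1`, the ethyl group is attached through its methylene carbon C7 to the protonated ring nitrogen N8, which carries a formal positive charge, while the neighbouring ring carbon C5 carries a formal negative charge. In the product `Cc1c[c:5]([CH2:7]C)[nH:8]c1`, the same methylene carbon is bonded to C5, N8 keeps its hydrogen, and both formal charges are gone. The ethyl group thus moves from one ring atom to the adjacent one, and at the saddle point the reacting atoms C7, N8 and C5 form a ring of three atoms. The five-membered ring itself keeps all its members throughout.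

The saddle point and the minima on both sides of it were optimised at B3LYP-D3(BJ)/def2-SVP; every other level discussed here enters as a single point on those structures. How high is the climb for such a shift of an alkyl group between neighbouring atoms, and how does the answer depend on the level chosen? A convention is needed at this point: unless something else is named, an energy here is an electronic energy at B3LYP-D3(BJ)/def2-SVP in the gas phase, and a barrier is counted from the minimum at the reactant end of the path.

At the level of the geometries, the calculation yields a barrier of 27.3 kcal/mol in electronic energy above the minimum at the reactant end of the path at B3LYP-D3(BJ)/def2-SVP in the gas phase. The accompanying energy change is a reaction energy in electronic energy between the minima at the two ends of the path at B3LYP-D3(BJ)/def2-SVP in the gas phase that comes to -81.8 kcal/mol.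

Turning to the next level, the single points give a barrier of 30.5 kcal/mol in electronic energy above the minimum at the reactant end of the path at M06-2X/def2-TZVP//B3LYP-D3(BJ)/def2-SVP in the gas phase. Against the starting level, in electronic energy in the gas phase, the change from B3LYP-D3(BJ)/def2-SVP to M06-2X/def2-TZVP//B3LYP-D3(BJ)/def2-SVP raises the barrier, counted from the minimum at the reactant end of the path, by 3.2 kcal/mol. For the whole step one finds a reaction energy in electronic energy between the minima at the two ends of the path at M06-2X/def2-TZVP//B3LYP-D3(BJ)/def2-SVP in the gas phase that comes to -77.8 kcal/mol.

The remaining level returns a barrier of 30.4 kcal/mol in electronic energy above the minimum at the reactant end of the path at ωB97M-V/def2-TZVP//B3LYP-D3(BJ)/def2-SVP in the gas phase, beside a reaction energy in electronic energy between the minima at the two ends of the path at ωB97M-V/def2-TZVP//B3LYP-D3(BJ)/def2-SVP in the gas phase that comes to -76.9 kcal/mol. For this last case, in electronic energy in the gas phase, the change from B3LYP-D3(BJ)/def2-SVP to ωB97M-V/def2-TZVP//B3LYP-D3(BJ)/def2-SVP raises the barrier, counted from the minimum at the reactant end of the path, by 3.1 kcal/mol.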